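What could the forecaster see, and what not? It saw the structures and the list of bonds that change, and it saw no number of the calculation. The step on the page is `C[C:5]1=[C:3](O)[O:6][N:9]([CH3:2])C1>>C[C:5]1([CH3:2])C[N-:9][O+:6]=[C:3]1O`.

The reactant is a five-membered ring holding nitrogen, oxygen and three carbons. C2 is the methyl carbon on N9, and in the product it stands on C5 beside the methyl group already there. C5 carries a double bond to C3, which bears the hydroxyl group and O6. As drawn, C2-C5 forms and C2-N9 breaks, C3-C5 drops to a single bond, and C3-O6 rises to a double bond. The product carries a formal negative charge on N9 and a formal positive charge on O6.

The forecaster judged that product to be poorly stabilized beside the neutral reactant. It reasoned that so uphill a step would push the transition state toward the product side. The forecaster thought a methyl a poor migrating group because it would have no low-lying orbital to accept the bridging interaction. The forecaster argued that the ring would have to distort before C2 could reach C5. Donation from the hydroxyl group into the double bond should be only a weak help. The forecaster concluded that the bridged arrangement would be costly and that the transition state would be late. It pictured C2-N9 well stretched at that point, with C2-C5 partly formed and still the longer of the two. The forecaster guessed a figure for the barrier and for each length.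

Is one saddle point enough for the whole shift? The optimised structure has a single imaginary frequency of 489i cm-1, and along the path the bonds change in one stage.

What does the step cost? Energies are given in electronic energy at M06-2X/def2-TZVP//B3LYP-D3(BJ)/def2-SVP in the gas phase, unless something else is named, and a barrier is counted from the minimum at the reactant end of the path. The far end of the step comes at a reaction energy of 30.7 kcal/mol in electronic energy between the minima at the two ends of the path at M06-2X/def2-TZVP//B3LYP-D3(BJ)/def2-SVP in the gas phase. To reach the saddle point, the calculation gives a barrier of 78.2 kcal/mol in electronic energy above the minimum at the reactant end of the path at M06-2X/def2-TZVP//B3LYP-D3(BJ)/def2-SVP in the gas phase. The blind forecast of 55.0 kcal/mol for the barrier in electronic energy above the minimum at the reactant end of the path at M06-2X/def2-TZVP//B3LYP-D3(BJ)/def2-SVP in the gas phase was 23.2 kcal/mol too low.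

How stretched is the breaking bond? The path starts with C2-N9 at 1.45 Å at the reactant end of the path, and the saddle point has C2-N9 at 2.35 Å at the transition state. The forecast of 2.10 Å for C2-N9 was 0.25 Å too short.

And the new bond? The path ends with C2-C5 at 1.55 Å at the product end of the path, and the saddle point has C2-C5 at 2.26 Å at the transition state. The forecast of 2.25 Å for C2-C5 was 0.01 Å too short, which counts as a hit. The guess that C2-C5 would still be longer than C2-N9 at the saddle point does not hold.

Lengths alone leave open how much bonding remains, so bond orders have to be asked for. Bond orders are Wiberg bond orders in the IAO basis and charges are IAO charges, at B3LYP-D3(BJ)/def2-SVP. The saddle point shows a bond order of 0.39 for C2-C5 at the transition state and a bond order of 0.43 for C2-N9. Around C3 it shows a bond order of 1.36 for C3-C5 and a bond order of 1.18 for C3-O6.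

Where does the charge sit on the atoms that move apart? The reactant end has N9 with a charge of -0.08 e at the reactant end of the path, and the saddle point has N9 with a charge of -0.24 e at the transition state. For the migrating carbon, the reactant end has C2 with a charge of -0.27 e at the reactant end of the path, and the saddle point has C2 with a charge of -0.40 e at the transition state.

How far along has each bond come? C2-C5 has made 41% of its change in bond order, and C2-N9 has made 59% of its change in bond order. The two forming and breaking bonds have made 50% of their change in bond order on average. As for where the saddle point lies on the path, the blind forecast that the transition state would be late does not hold: the saddle point is central.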